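At the reactant end of the path stand two molecules. One is `c1cnc(C2CC2)nn1`, a six-membered ring with three nitrogen atoms and a cyclopropyl group on the carbon between two of them. The other is `C#CB(OC)OC`, an alkyne with boron on one of its ends, the boron bearing two methoxy groups. With the reacting atoms labelled, the reaction as drawn is `c1n[c:9](C2CC2)[n:3][n:4][cH:8]1.COB(OC)[C:6]#[CH:7]>>COB(OC)[c:6]1[c:9](C2CC2)nc[cH:8][cH:7]1.[N:3]#[N:4]`. As drawn, from left to right, this step is a Diels-Alder reaction of a triazine or pyridazine with an alkyne in which dinitrogen leaves in the same kinetic step. From the saddle point the path followed at this level leads down to the aromatic ring and dinitrogen and passes the bicyclic adduct's geometry without stopping at a minimum.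

In the ring, C9 carries the cyclopropyl group and C8 carries a hydrogen. Between them on one side lie N3 and N4, joined to each other. On the other side, an unlabelled nitrogen and an unlabelled carbon bearing hydrogen link C9 to C8, and these two atoms stay in the ring. In the alkyne, C6 carries the boron and C7 the terminal hydrogen. Two bonds form, C8-C7 and C9-C6. Two bonds break, C8-N4 and N3-C9, and these set N3 and N4 free as `[N:3]#[N:4]`. C6 and C7 enter the ring in place of N3 and N4. The new ring, `COB(OC)[c:6]1[cH:7][cH:8]cn[c:9]1C1CC1`, holds one nitrogen atom, with the boron on C6 beside the cyclopropyl group on C9.

Three things stay open from the drawing alone: the height of the barrier, the place of the transition state, and the order in which the bonds change. For the numbers below, unless something else is named, barriers are counted from the complex of the two partners and given in electronic energy, in the gas phase, at B3LYP-D3(BJ)/def2-SVP. Throughout, the bond orders are of Wiberg's kind, in the IAO basis. The path runs in two stages through a single transition state, with no minimum between them.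

How high does that transition state stand? The calculation gives a 25.1 kcal/mol barrier above the complex of the two partners, in electronic energy at B3LYP-D3(BJ)/def2-SVP in the gas phase. The same structure carries a 28.0 kcal/mol barrier above the complex of the two partners, in electronic energy at ωB97M-V/def2-TZVP//B3LYP-D3(BJ)/def2-SVP in the gas phase.

And where on the path does it lie? The transition state comes at 17% of the stretch of the path in which the bonds change. Early or late is judged here by the bond orders: on average the four forming and breaking bonds have come 21% of their way at the transition state (early under 40%, late over 60%), which makes it early; the place on the way, in per cent of the stretch, is a second measure.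

Do the four bonds change together or one after the other? Along the path C8-N4 lags behind C8-C7, and along the path C9-C6 changes before N3-C9. Along the path C8-N4 and N3-C9 change together. At C8, C8-C7 has made half of its change by 26% of the stretch of the path in which the bonds change, and C8-N4 has made half of its change by 65% of that stretch.

Now to the four bonds at C8 and C9: once 51% of the stretch of the path in which the bonds change lies behind, the electronic energy at B3LYP-D3(BJ)/def2-SVP in the gas phase has come to 7.2 kcal/mol below the complex of the two partners; C8-C7 measures 1.53 Å (bond order 0.99), C9-C6 measures 1.63 Å (0.90), C8-N4 measures 1.54 Å (0.89), N3-C9 measures 1.53 Å (0.89). Back at the same atoms, C8 and C9, once 99% of that stretch lies behind, the energy has come to -53.8 kcal/mol; C8-C7 measures 1.41 Å (bond order 1.37), C9-C6 measures 1.43 Å (1.26), C8-N4 measures 2.35 Å (0.08), N3-C9 measures 2.27 Å (0.09).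

At 99% of that stretch the path is not yet at its end: the energy there lies 30.8 kcal/mol above the minimum at the product end of the path. The step has a -84.6 kcal/mol reaction energy between the minima at the two ends of the path, in electronic energy at B3LYP-D3(BJ)/def2-SVP in the gas phase.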